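Notes to self on this one. Bonds to make in `CC[N:7]=[N+:8]=[N-:4].C[C:9]#[C:1]c1ccoc1>>CC[n:7]1[n:8][n:4][c:9](C)[c:1]1-c1ccoc1`: N7-C1 and N4-C9; as drawn, no bond breaks. N7-N8, N8-N4 and C1-C9 are still there in the product, as ring bonds.

Atom by atom, then. On the azide, N7 carries the ethyl group, N8 is the middle nitrogen with the formal plus charge, and N4 is the terminal nitrogen with the formal minus charge. On the alkyne, C1 carries the furan ring and C9 carries the methyl group, and neither carbon has a hydrogen. The drawn pairing is N7 with the furan-bearing carbon and N4 with the methyl-bearing carbon. N7, N8, N4, C9 and C1 are then joined up in a ring of five, so in the product the ethyl group and the furan ring stand on neighbouring ring atoms.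

The step drawn here, read from left to right, is a 1,3-dipolar cycloaddition of an azide to an alkyne.

Things to pin down, one at a time: the place of the transition state, the height of the barrier, the progress of the bond changes, and the energy of the whole step.

Where along the path does the transition state lie? 29% of the stretch of the path in which the bonds change lies before the transition state.

Conventions, so that I can read this again later: unless the sentence names something else, read every energy as electronic energy at B3LYP-D3(BJ)/def2-SVP in the gas phase and every barrier as measured from the complex of the two partners. Likewise for the bonds: the charges are IAO charges and the bond orders are of Wiberg's kind, in the IAO basis.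

Now look at N7 with C1 and N4 with C9. 29% of the way along the stretch of the path in which the bonds change, the electronic energy at B3LYP-D3(BJ)/def2-SVP in the gas phase lies 22.3 kcal/mol above the complex of the two partners; N7-C1 measures 2.23 Å (bond order 0.26), N4-C9 measures 2.15 Å (0.31).

How high is the barrier? The calculation finds a barrier that comes to 22.3 kcal/mol in electronic energy above the complex of the two partners at B3LYP-D3(BJ)/def2-SVP in the gas phase. Beside that figure stands a barrier that comes to 25.6 kcal/mol in electronic energy above the complex of the two partners at ωB97M-V/def2-TZVP//B3LYP-D3(BJ)/def2-SVP in the gas phase.

How far have the bond changes come at the transition state? Judged by how far the bond changes have come at the transition state, 22% on average (under 40% early, over 60% late), the transition state is early; the per cent of the stretch says where it lies on the way, which is another measure.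

As for the shape of the path, along the path the bonds change in one stage.

Next stop, with the same two pairs of atoms in view, N7 with C1 and N4 with C9. 76% of the way along the stretch of the path in which the bonds change, the electronic energy at B3LYP-D3(BJ)/def2-SVP in the gas phase lies 19.1 kcal/mol below the complex of the two partners; N7-C1 measures 1.73 Å (bond order 0.88), N4-C9 measures 1.57 Å (1.03).

At 76% of that stretch the path is not yet at its end: the energy there lies 45.8 kcal/mol above the minimum at the product end of the path. The step comes with a -64.9 kcal/mol reaction energy in electronic energy between the minima at the two ends of the path at B3LYP-D3(BJ)/def2-SVP in the gas phase.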